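What barrier does the step `C[C@H:8]1C[N:3]1[CH3:4]>>C[C:8]1=[N+:3]([CH2-:4])C1.[H][H]` carry, and where does this step stand in its class?

H8-H4 has to be made, and C4-H4 and C8-H8 have to be broken. The bonds that change in this step: a hydrogen-hydrogen bond forms, two carbon-hydrogen bonds break and a carbon-nitrogen single bond becomes a double bond; the members of its class, steps that start from one molecule, drawn from two public data sets and recomputed here, share this pattern. The sorting looks at the changing bonds and at which of them share an atom, at nothing beyond in the molecule; the members hold up to 7 non-hydrogen atoms.

The reactant, `C[C@H:8]1C[N:3]1[CH3:4]`, is an aziridine: a three-membered ring of N3, C8 and one methylene carbon. It carries no formal charge. N3 has three single bonds, to C8, to the ring methylene carbon and to C4, and C4 is a methyl group on that nitrogen. C8 carries a second methyl group and H8, and it is a stereocentre as drawn. The two hydrogens that react sit on different carbons with N3 between them: H4 is one of the three hydrogens on C4, and H8 is the single hydrogen on the ring carbon C8. They leave as one neutral molecule, `[H][H]`. The other product, `[CH2-:4][N+:3]1=[C:8](C)C1`, has a double bond in the ring between C8 and N3. In it N3 bears a formal positive charge, C4 is a methylene end with a formal negative charge, and C8 bears its methyl group and no hydrogen.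

The geometries come from B3LYP-D3(BJ)/def2-SVP; the barriers, electronic energies in the gas phase, count from the minimum at the reactant end of the path. This step's barrier is 82.5 kcal/mol at B3LYP/def2-SVP and 81.1 kcal/mol at B3LYP-D3(BJ)/def2-SVP: it moves by -1.4 kcal/mol. The 49 steps of its class computed alike show -1.6 kcal/mol in the median for that change, eight of ten between -2.1 kcal/mol and -1.2 kcal/mol: this step lies inside that span. For a next step computed alike expect the barrier at B3LYP-D3(BJ)/def2-SVP within 0.5 kcal/mol of its barrier at B3LYP/def2-SVP plus the class's median: the sum lay that near in eight of ten or more of the steps counted. This step's own barriers, 82.5 kcal/mol at B3LYP/def2-SVP and 81.1 kcal/mol at B3LYP-D3(BJ)/def2-SVP, differ by 1.4 kcal/mol; the class's median added gives a sum of 80.9 kcal/mol, 0.2 kcal/mol away: within the allowance. This step is one of the 49 steps counted. With the geometries unchanged, a better level, ωB97M-V/def2-TZVP, gives this step a barrier of 90.2 kcal/mol.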